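Reading this as a bench chemist, I start with what hangs on the reacting atoms in `C[C@@H:9]1[CH:6]=[C:4](c2ccccn2)[CH2:7][N:2]=[N:3]1>>C/[CH:9]=[CH:6]\[C:4](c1ccccn1)=[CH2:7].[N:2]#[N:3]`: C9 carries a methyl group and one hydrogen, C7 is a methylene carbon, and C4, next to C7, carries a pyridine ring joined through the carbon beside the ring nitrogen. The step drawn here, read from left to right, is a retro-Diels-Alder loss of dinitrogen from a 3,6-dihydropyridazine to a diene. The left side is one molecule, `C[C@@H:9]1[CH:6]=[C:4](c2ccccn2)[CH2:7][N:2]=[N:3]1`, a six-membered ring made up of C9, C6, C4, C7, N2 and N3, with double bonds at C6-C4 and N2-N3. C6 holds one hydrogen, and C9 is drawn as a stereocentre. The right side is two molecules: the open-chain diene `[CH2:7]=[C:4](/[CH:6]=[CH:9]\C)c1ccccn1` and dinitrogen, `[N:2]#[N:3]`. Two bonds break, C9-N3 and C7-N2. Each nitrogen keeps the other nitrogen as its one partner, and N2-N3 rises to a triple bond. C9-C6 rises to a double bond, drawn cis, with the methyl group on C9 and C4 on C6 on the same side. C4-C7 rises to a double bond, and C7 becomes a methylene end of the diene. C6-C4 drops to a single bond, linking the two new double bonds. C9 is no longer a stereocentre in the diene. All energies are electronic energies in the gas phase; the geometries come from B3LYP-D3(BJ)/def2-SVP and stay the same at both levels; each reaction energy is taken between the separate, relaxed molecules of the two sides. From B3LYP/def2-SVP to B3LYP-D3(BJ)/def2-SVP this step's reaction energy goes from -28.4 kcal/mol to -25.8 kcal/mol, a shift of +2.6 kcal/mol. Within the class, over 345 counted steps, the median shift is +3.9 kcal/mol and eight of ten fall between +3.3 kcal/mol and +5.6 kcal/mol; among those counted, this step lies under that span. As to a further step of the class, its reaction energy at B3LYP/def2-SVP plus 3.9 kcal/mol stands for the one at B3LYP-D3(BJ)/def2-SVP, allowing 1.7 kcal/mol (how far the span above reaches from its median); the margin is on the shift between the two levels alone, not on how accurate either level is. Worked on this step, -28.4 kcal/mol plus 3.9 kcal/mol makes -24.5 kcal/mol; the calculation at B3LYP-D3(BJ)/def2-SVP has -25.8 kcal/mol, 1.3 kcal/mol away, inside the margin; since the margin is the span's longer side, a step beyond the end nearer the median can still lie inside it. B3LYP-D3(BJ)/def2-SVP puts this step's reaction energy too high: on the same geometries ωB97M-V/def2-TZVP gives -31.6 kcal/mol.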